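The ring of five reacting atoms at the saddle point of `C/[N:8]=[N+:1](\C)[N-:2]C(=O)C(F)(F)F.CC[C:7]#[CH:3]>>CC[C:7]1=[CH:3][N:2](C(=O)C(F)(F)F)[N:1](C)[N:8]1C` runs through N8, N1, N2, C3 and C7 and back to N8. As drawn, from left to right, this step is a 1,3-dipolar cycloaddition of an azimine to an alkyne. In the azimine, N8 carries a methyl group, N1 carries a second methyl group and the formal positive charge, and N2 carries the formal negative charge and the trifluoroacetyl group. In the alkyne, C3 is the terminal carbon with its hydrogen, and C7 bears the ethyl group. Comparing the two sides of the arrow, N8-C7 forms and N2-C3 forms. N8-N1 drops to a single bond, and C7-C3 drops to a double bond. The product is a five-membered ring that carries no formal charges.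

How high is the barrier of this step, and how far does the number differ from level to level? Which way does each change of level shift it? The saddle point and the minima on both sides were optimised at B3LYP-D3(BJ)/def2-SVP, the geometry's own level, and each other level is a single point on those structures. The level is B3LYP-D3(BJ)/def2-SVP in the gas phase and the energies are given in electronic energy, unless something else is named; a barrier is counted from the separated molecules.

The shifts come now, level by level, and the barriers themselves behind them. The first single point keeps the dispersion term and changes the basis set. In electronic energy in the gas phase, the change from B3LYP-D3(BJ)/def2-SVP to B3LYP-D3(BJ)/6-31G(d)//B3LYP-D3(BJ)/def2-SVP moves the barrier, counted from the separated molecules, by 0.8 kcal/mol, which counts as about the same. The second keeps that basis set and carries no dispersion term. In electronic energy in the gas phase, the change from B3LYP-D3(BJ)/def2-SVP to B3LYP/6-31G(d)//B3LYP-D3(BJ)/def2-SVP raises the barrier, counted from the separated molecules, by 8.0 kcal/mol. The third returns to the basis set of the geometry's own level and changes the functional. In electronic energy in the gas phase, the change from B3LYP-D3(BJ)/def2-SVP to PBE0-D3(BJ)/def2-SVP//B3LYP-D3(BJ)/def2-SVP moves the barrier, counted from the separated molecules, by 0.8 kcal/mol, which counts as about the same. The fourth stays on that basis set with another functional. In electronic energy in the gas phase, the change from B3LYP-D3(BJ)/def2-SVP to ωB97X-D/def2-SVP//B3LYP-D3(BJ)/def2-SVP raises the barrier, counted from the separated molecules, by 3.0 kcal/mol.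

Now the barriers, in the same order, opening with the geometry's own level. The calculation gives the step a 7.2 kcal/mol barrier in electronic energy above the separated molecules at B3LYP-D3(BJ)/def2-SVP in the gas phase. The first single point comes to a 6.5 kcal/mol barrier in electronic energy above the separated molecules at B3LYP-D3(BJ)/6-31G(d)//B3LYP-D3(BJ)/def2-SVP in the gas phase. The second yields a 15.3 kcal/mol barrier in electronic energy above the separated molecules at B3LYP/6-31G(d)//B3LYP-D3(BJ)/def2-SVP in the gas phase. On the third, the step shows a 6.4 kcal/mol barrier in electronic energy above the separated molecules at PBE0-D3(BJ)/def2-SVP//B3LYP-D3(BJ)/def2-SVP in the gas phase. The fourth ends the series with a 10.2 kcal/mol barrier in electronic energy above the separated molecules at ωB97X-D/def2-SVP//B3LYP-D3(BJ)/def2-SVP in the gas phase.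

What of the whole step, from the reactants to the product? The geometry's own level returns a reaction energy of -64.2 kcal/mol in electronic energy between the separate, relaxed molecules of the two sides at B3LYP-D3(BJ)/def2-SVP in the gas phase. The first single point returns a reaction energy of -63.3 kcal/mol in electronic energy between the separate, relaxed molecules of the two sides at B3LYP-D3(BJ)/6-31G(d)//B3LYP-D3(BJ)/def2-SVP in the gas phase. The second comes to a reaction energy of -55.2 kcal/mol in electronic energy between the separate, relaxed molecules of the two sides at B3LYP/6-31G(d)//B3LYP-D3(BJ)/def2-SVP in the gas phase. The third yields a reaction energy of -72.4 kcal/mol in electronic energy between the separate, relaxed molecules of the two sides at PBE0-D3(BJ)/def2-SVP//B3LYP-D3(BJ)/def2-SVP in the gas phase. The fourth ends with a reaction energy of -70.3 kcal/mol in electronic energy between the separate, relaxed molecules of the two sides at ωB97X-D/def2-SVP//B3LYP-D3(BJ)/def2-SVP in the gas phase. Outside that comparison, ωB97M-V/def2-TZVP, which benchmarks usually find more accurate, gives this step a barrier of 13.3 kcal/mol and a reaction energy of -61.2 kcal/mol on the same geometries.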